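Which bonds change when the two ketene molecules of `C[C:4](C)=[C:8]=O.C[C:1](C)=[C:9]=O>>C[C:4]1(C)[C:8](=O)[C:1](C)(C)[C:9]1=O` combine, and what stands at each reacting atom?

As drawn, from left to right, this step is a [2+2] cycloaddition of two ketenes to a cyclobutane-1,3-dione.

C4-C9 and C8-C1 have to be made. C4-C8 drops to a single bond, and C1-C9 drops to a single bond. Neither molecule loses an atom.

The molecule `C[C:4](C)=[C:8]=O` is a ketene: C4 carries two methyl groups and a double bond to C8, and C8 carries a second double bond, to oxygen. The molecule `C[C:1](C)=[C:9]=O` has the same constitution, with C1 in the place of C4 and C9 in the place of C8. Neither C4 nor C1 bears a hydrogen atom, and C8 and C9 bear no substituent at all, only their two double bonds. Each new bond joins a dimethyl carbon of one molecule to the carbonyl carbon of the other: C4 joins C9, and C1 joins C8. The two carbon-oxygen double bonds stand on the drawn reactants and on the drawn product alike, and the four methyl groups have no part in any bond change.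

The product `C[C:4]1(C)[C:8](=O)[C:1](C)(C)[C:9]1=O` has a new four-membered ring of C4, C8, C1 and C9, in which the two dimethyl carbons alternate with the two carbonyl carbons. C4 and C1 now each bear two methyl groups and two ring bonds; C8 and C9 now each bear two ring bonds and a double bond to oxygen.

B3LYP-D3(BJ)/def2-SVP for energies, geometries and harmonic frequencies alike, ideal gases at 298.15 K and 1 atm each; in this class two molecules meet at the saddle point, and barriers count from the separated molecules. From electronic to Gibbs free energy a barrier adds three changes: zero-point energy, thermal enthalpy, and entropy times minus the temperature. 14.9 kcal/mol in electronic energy, 29.0 kcal/mol in free energy: a correction of +14.1 kcal/mol. The entropy term alone comes to +13.9 kcal/mol: at the saddle point two molecules move as one unit, and free motion has turned into vibration. 99 reactions counted for the class: a median correction of +13.8 kcal/mol, four in five between +12.9 kcal/mol and +14.7 kcal/mol; here it lies inside that range. Adding 13.8 kcal/mol to the electronic barrier of each of these reactions gave the one in free energy to within 0.9 kcal/mol in at least four cases in five: the margin to keep. This reaction's own sum, 28.7 kcal/mol, misses the computed 29.0 kcal/mol by 0.3 kcal/mol: inside the margin.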